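`C/[C:8](=[NH+:3]/[CH2-:5])[C@H:1](O)[CH:2](C)C`

A hydroxyl group and an isopropyl group sit on C1, next to C8, in the rearrangement `C/[C:8](=[NH+:3]/[CH2-:5])[C@H:1](O)[CH:2](C)C>>C/[C:8]([NH:3][CH2:5][CH:2](C)C)=[CH:1]\O`. The steps classed with this one are steps that start from one molecule, taken from a public data set and computed anew; they share one pattern of bonds with it: a carbon-carbon bond forms, a carbon-carbon bond breaks, a carbon-carbon single bond becomes a double bond and a carbon-nitrogen double bond becomes a single bond. In the steps of one class the same bonds change and the same ones share an atom; the members have at most 9 non-hydrogen atoms. The reactant is an open-chain molecule with two opposite formal charges on neighbouring atoms. N3 carries one hydrogen and the positive charge; it is double-bonded to C8 and single-bonded to C5. C5 is a methylene end that bears the negative charge and has no carbon neighbour. C8 bears a methyl group in addition to N3 and C1. C1 is a stereocentre with one hydrogen, the hydroxyl oxygen, C8 and C2. C2, the central carbon of the isopropyl group, bears one hydrogen and two methyl groups. In the step, C2-C1 breaks and C2-C5 forms, and the isopropyl group passes from C1 to C5. C8-C1 rises to a double bond. The product is neutral and has two new features: an isobutyl group on N3, with C5 as its methylene carbon, and an enol unit in which C1 bears one hydrogen and the hydroxyl group. N3 is now an amine nitrogen with one hydrogen. Counted from the minimum at the reactant end of the path: electronic energies, gas phase, geometries from B3LYP-D3(BJ)/def2-SVP throughout. At B3LYP-D3(BJ)/def2-SVP this step's barrier is 42.6 kcal/mol, at ωB97M-V/def2-TZVP 45.2 kcal/mol: a move by +2.6 kcal/mol. The 38 steps of its class computed alike show +0.7 kcal/mol in the median for that change, eight of ten between -3.6 kcal/mol and +3.0 kcal/mol: this step lies inside that span. A median move of +0.7 kcal/mol is less than the scatter around it: the allowance counts for more than the median; what carries over to a next step computed alike is the barrier at B3LYP-D3(BJ)/def2-SVP plus the class's median, with an allowance of 4.3 kcal/mol, as an estimate of the barrier at ωB97M-V/def2-TZVP: of the steps counted, eight of ten or more bear that out. Left as it stands, this step's 42.6 kcal/mol at B3LYP-D3(BJ)/def2-SVP lies 2.6 kcal/mol from its barrier at ωB97M-V/def2-TZVP; once the median is added the distance is 1.9 kcal/mol (the sum: 43.3 kcal/mol): within the allowance. The 38 steps counted include this step.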